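I read the drawing first: `C1CC1[NH2+:6][BH3-:4].CC/[CH:1]=[N:2]/C>>C1CC1[NH:6][BH2:4].CC[CH2:1][NH:2]C`. N6 carries the cyclopropyl group and H6, and it is bonded to B4. B4 carries H4 and two further hydrogens. N6 has a formal plus charge and B4 a formal minus charge. On the other partner, C1 carries an ethyl group and one hydrogen of its own. N2 carries a methyl group, and a double bond joins C1 to N2.

I commit to the bond changes now. H6-N6 breaks and H6-N2 forms. B4-H4 breaks and H4-C1 forms. C1-N2 drops to a single bond.

The step drawn here, read from left to right, is a transfer of two hydrogens from an amine borane to an imine.

What should this cost? The forecaster reasoned that the carbon-nitrogen double bond would become two strong single bonds, one to each hydrogen. It reasoned that the weak dative nitrogen-boron bond would be traded for a double bond. The step should therefore run clearly downhill. The forecaster expected the stretch of the boron-hydrogen bond to be the harder part of the climb. It judged that the methyl group on N2 would make a better proton acceptor. The ethyl group on C1 should add mild resistance.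

I need numbers now, and I fix the setting, unless another is named: electronic energy, ωB97M-V/def2-TZVP//B3LYP-D3(BJ)/def2-SVP, the gas phase, with a barrier measured from the separated molecules. The calculation finds a 14.4 kcal/mol barrier in electronic energy above the separated molecules at ωB97M-V/def2-TZVP//B3LYP-D3(BJ)/def2-SVP in the gas phase. The blind forecast of 22.0 kcal/mol for the barrier in electronic energy above the separated molecules at ωB97M-V/def2-TZVP//B3LYP-D3(BJ)/def2-SVP in the gas phase came out 7.6 kcal/mol too high.

I take the kinds of energy one at a time. Zero-point vibration comes in next, and I write a 12.1 kcal/mol barrier in electronic energy with zero-point energy above the separated molecules at ωB97M-V/def2-TZVP//B3LYP-D3(BJ)/def2-SVP in the gas phase. For enthalpy I have an 11.7 kcal/mol barrier in enthalpy above the separated molecules at ωB97M-V/def2-TZVP//B3LYP-D3(BJ)/def2-SVP in the gas phase. The free energy stands at a 24.0 kcal/mol barrier in free energy (harmonic, 1 atm) above the separated molecules at ωB97M-V/def2-TZVP//B3LYP-D3(BJ)/def2-SVP in the gas phase. Treating the low modes differently, I get a 24.8 kcal/mol barrier in free energy (low modes after Grimme, 1 atm) above the separated molecules at ωB97M-V/def2-TZVP//B3LYP-D3(BJ)/def2-SVP in the gas phase.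

The standard state of a free energy for dissolved molecules is a fixed molar concentration of each species, in place of a fixed pressure. On that footing I place a 22.1 kcal/mol barrier in free energy (harmonic, 1 M) above the separated molecules at ωB97M-V/def2-TZVP//B3LYP-D3(BJ)/def2-SVP in the gas phase. Both changes at once give a 22.9 kcal/mol barrier in free energy (low modes after Grimme, 1 M) above the separated molecules at ωB97M-V/def2-TZVP//B3LYP-D3(BJ)/def2-SVP in the gas phase.

Now the zero. The two partners can also start from the complex they form. Counted from there, I find a 24.1 kcal/mol barrier in electronic energy above the complex of the two partners at ωB97M-V/def2-TZVP//B3LYP-D3(BJ)/def2-SVP in the gas phase. With the low modes treated as before, I write a 21.8 kcal/mol barrier in free energy (low modes after Grimme, 1 atm) above the complex of the two partners at ωB97M-V/def2-TZVP//B3LYP-D3(BJ)/def2-SVP in the gas phase.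

Last, where the step leads. The path ends at a reaction energy of -19.7 kcal/mol in electronic energy between the minima at the two ends of the path at ωB97M-V/def2-TZVP//B3LYP-D3(BJ)/def2-SVP in the gas phase. I also note a reaction energy of -17.7 kcal/mol in electronic energy between the minima at the two ends of the path at B3LYP-D3(BJ)/def2-SVP in the gas phase. The separate molecules give a reaction energy of -25.5 kcal/mol in electronic energy between the separate, relaxed molecules of the two sides at ωB97M-V/def2-TZVP//B3LYP-D3(BJ)/def2-SVP in the gas phase. The blind forecast of -20.0 kcal/mol for the reaction energy in electronic energy between the separate, relaxed molecules of the two sides at ωB97M-V/def2-TZVP//B3LYP-D3(BJ)/def2-SVP in the gas phase came out 5.5 kcal/mol too high.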